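The difluoromethyl member: `FC(F)[C@@H:1]([CH2:6][CH:4]=[CH2:2])[CH:5]=[CH2:3]>>FC(F)/[CH:1]=[CH:5]/[CH2:3][CH2:2][CH:4]=[CH2:6]`

The phenoxy member: `c1ccc(O[C@H:1]([CH2:6][CH:4]=[CH2:2])[CH:5]=[CH2:3])cc1>>c1ccc(O/[CH:1]=[CH:5]/[CH2:3][CH2:2][CH:4]=[CH2:6])cc1`

The two reactions shown share their class: either one, taken from left to right as drawn, is a Cope rearrangement.

Both members run over the same six labelled carbons, C1 to C6, and change the same bonds. On the left-hand side of each, C1 carries two arms: a two-carbon arm, C5 and C3, with a double bond between them, and a three-carbon arm, C6, C4 and C2, with its double bond between C4 and C2. On the right-hand side the six carbons make one open chain, in the sequence C1, C5, C3, C2, C4, C6, with a double bond at each end. The bond C2-C3 forms, joining the two arm ends, and C6-C1 breaks. C1-C5 rises to a double bond, C4-C6 rises to a double bond, C2-C4 drops to a single bond and C5-C3 drops to a single bond. The one group changed stands on C1: a difluoromethyl group, bonded through its carbon, in the difluoromethyl member, and a phenoxy group, bonded through its oxygen, in the phenoxy member. On both sides it sits directly on C1, an atom whose bonds change: on the left-hand side C1 is an end of C6-C1, and on the right-hand side C1 is an end of the double bond C1-C5.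

The structures of reactants and products were optimised once, in the gas phase, and both media use them; right-hand side less left-hand side, taken between the reactant and the product, each at its lowest located minimum: that is either member's reaction energy; only the medium changes; the reaction energies stay electronic and at B3LYP-D3(BJ)/def2-SVP; lower means more negative or less positive, and a lower member is named only where the two differ by more than 1.0 kcal/mol.

For the reaction energy in the gas phase the calculation returns 0.6 kcal/mol for the difluoromethyl member and -2.4 kcal/mol for the phenoxy member; the two differ by 3.0 kcal/mol, with the phenoxy member the lower.

The difluoromethyl member has a reaction energy of 0.1 kcal/mol in a conductor-like polarizable continuum model of acetonitrile, the phenoxy member one of -2.1 kcal/mol; the two differ by 2.2 kcal/mol, with the phenoxy member the lower.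

Run the phenoxy member's reaction forwards and the difluoromethyl member's backwards, on paper: the energy of that exchange is the phenoxy member's reaction energy less the difluoromethyl member's.

The difluoromethyl member's reaction energy shifts by -0.5 kcal/mol between the gas phase and the conductor-like model of acetonitrile; the phenoxy member's shifts by +0.3 kcal/mol: the difference goes from -3.0 kcal/mol to -2.2 kcal/mol, a change of 0.8 kcal/mol.

For this class the count runs over 218 pairs, which draw on 172 reactions: one reaction energy shifts by 0.3 kcal/mol and a pair's difference by 0.3 kcal/mol (median sizes); in eight pairs out of ten the difference changes by 0.7 kcal/mol at most; 157 pairs can be ranked in the gas phase, and in the conductor-like model of acetonitrile the ranking is unchanged in 147, reversed in none and lost, as too close, in 10; this pair was itself counted.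

For one more pair from the class, the difference in the gas phase serves as the estimate in the conductor-like model of acetonitrile, to within 0.7 kcal/mol eight times out of ten; in 147 of the 157 ranked pairs the lower member stays the same; in this class one reaction energy alone shifts no more than a difference changes: 0.3 kcal/mol against 0.3 kcal/mol in the median; what is measured is the change of medium, not the error of the continuum model.

Carried over unchanged, this pair's difference would be off by 0.8 kcal/mol, outside the 0.7 kcal/mol allowed; in the gas phase as in the conductor-like model of acetonitrile, the lower reaction energy belongs to the phenoxy member.

How often such an estimate holds was counted on some computed cases of the class; for further cases it may hold less often.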